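The forecaster had the drawn structures, the list of bonds that change, and the method to be used. It had no energy, no distance and no bond order from the calculation. The starting material is `C#[C:8][C:3](=C)[N:9]=[CH2:1]`, a small imine that carries a vinyl carbon C3 on nitrogen N9, and C3 in turn holds an ethynyl group through C8. The labelled reaction is `C#[C:8][C:3](=C)[N:9]=[CH2:1]>>C=[C:3]=[N+:9]=[CH-:1].C#[CH:8]`. On the drawing, the hydrogen H1 leaves the imine carbon C1, so C1-H1 breaks. It lands on the inner alkyne carbon, so C8-H1 forms. The link C3-C8 breaks, and acetylene `C#[CH:8]` departs. What remains is `[CH-:1]=[N+:9]=[C:3]=C`, drawn with a negative formal charge on C1 and a positive one on N9. The atoms H1, C1, N9, C3 and C8 make a ring of five at the transition state.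

The forecaster reasoned that a ring of this size would force a bent hydrogen transfer, and that this should make the climb costly. It reasoned that the alkyne carbon would have to bend as well to accept the hydrogen. The forecaster argued that the charge-separated cumulene should be poorly stabilised, and that acetylene could not make up for it. It therefore expected a strongly uphill step. From that the forecaster inferred a transition state that should look like the products. It pictured C3-C8 as largely broken and stretched, and it expected the new bond C8-H1 to be already fairly short.

Now to the result, geometry to begin with. The calculation gives 1.12 Å for C8-H1 and 1.99 Å for C1-H1 and 2.10 Å for C3-C8 at the transition state. For reference, the starting geometry has a C3-C8 distance of 1.44 Å at the reactant end of the path, and the finished acetylene has a C8-H1 distance of 1.08 Å at the product end of the path. A word on definitions: charges are IAO charges and bond orders are Wiberg bond orders in the IAO basis. The calculation finds that C8-H1 has covered 90% of the way to its product bond order at the transition state, and that C3-C8 has covered 72% of the way to its product bond order. As for the sequence, along the path C8-H1 changes before C3-C8. The motion across the saddle point has a single imaginary frequency of 380i cm-1, and in it C3-C8 makes up 89% of the stretching of the three forming and breaking bonds in the imaginary mode.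

Then the energies, with the convention stated once: unless something else is named, an energy here is an electronic energy at B3LYP-D3(BJ)/def2-SVP in the gas phase, and a barrier is counted from the minimum at the reactant end of the path. The calculation gives a barrier of 75.8 kcal/mol in electronic energy above the minimum at the reactant end of the path at B3LYP-D3(BJ)/def2-SVP in the gas phase. For the step as a whole it gives a reaction energy of 66.3 kcal/mol in electronic energy between the minima at the two ends of the path at B3LYP-D3(BJ)/def2-SVP in the gas phase.

That leaves the four guesses, one at a time. On the height of the climb, the blind forecast of 66.0 kcal/mol for the barrier in electronic energy above the minimum at the reactant end of the path at B3LYP-D3(BJ)/def2-SVP in the gas phase came out 9.8 kcal/mol too low. On the new bond to hydrogen, the blind forecast of 1.35 Å for C8-H1 at the transition state came out 0.23 Å too long. On the departing carbon, the forecast of 2.05 Å for C3-C8 came out 0.05 Å too short, which counts as a hit. On the character of the saddle point, the blind forecast that the transition state would be late holds: the transition state is late.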